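`C[C:3](/[CH:4]=[C:6](/c1ccccn1)[CH:5]=[CH2:9])=[C:8]=O`

At one end of this chain, C8 is the ketene carbon: it carries the oxygen and is double-bonded to C3, and C3 bears a methyl group. At the other end stands a vinyl group made of C5 and C9, with C9 as its bare methylene end. Between the two ends, C4 carries one hydrogen and links C3 to C6, while C6 bears a pyridyl group, attached through the ring carbon next to nitrogen, as well as the vinyl group at C5. The reaction as drawn is `C[C:3](/[CH:4]=[C:6](/c1ccccn1)[CH:5]=[CH2:9])=[C:8]=O>>C[C:3]1=[CH:4][C:6](c2ccccn2)=[CH:5][CH2:9][C:8]1=O`. As drawn, from left to right, this step is a six-electron ring closure of a dienylketene to a cyclohexa-2,4-dienone. The bond C8-C9 forms between the ketene carbon and the methylene end, and it closes a six-membered ring of C3, C4, C6, C5, C9 and C8. Around that ring, C8-C3 drops to a single bond, C3-C4 rises to a double bond, C4-C6 drops to a single bond, C6-C5 rises to a double bond and C5-C9 drops to a single bond. In the product, C8 is a ring ketone carbon bonded to C3 and C9, and C9 is a ring methylene group bonded to C5 and C8. Geometries from B3LYP-D3(BJ)/def2-SVP; on them electronic energies in the gas phase, barriers from the minimum at the reactant end of the path. From B3LYP-D3(BJ)/def2-SVP to ωB97M-V/def2-TZVP this step's barrier goes from 5.9 kcal/mol to 9.5 kcal/mol: by +3.6 kcal/mol. Of its class 62 steps are computed alike: for them that move has a median of +3.7 kcal/mol, and eight of ten lie between +3.3 kcal/mol and +3.9 kcal/mol: this step lies inside that span. For a next step of this class computed alike, add the class's median to its barrier at B3LYP-D3(BJ)/def2-SVP and allow 0.4 kcal/mol either way for the barrier at ωB97M-V/def2-TZVP: the sum lay that near in eight of ten or more of the steps counted. This step's own barriers, 5.9 kcal/mol at B3LYP-D3(BJ)/def2-SVP and 9.5 kcal/mol at ωB97M-V/def2-TZVP, differ by 3.6 kcal/mol; adding the median gives 9.6 kcal/mol and leaves 0.1 kcal/mol: within the allowance. This step is itself among the 62 steps counted.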